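`N#Cc1ccc([C:9]2=[C:8](C(F)(F)F)[CH2:3][N:6]=[N:1][CH2:7]2)cc1`

The bonds to name are C3-N6 and C7-N1, the two that have to break, and C3-C8, C9-C7, C8-C9 and N1-N6, which change their order, in this reaction: `N#Cc1ccc([C:9]2=[C:8](C(F)(F)F)[CH2:3][N:6]=[N:1][CH2:7]2)cc1>>N#Cc1ccc([C:9]([C:8](C(F)(F)F)=[CH2:3])=[CH2:7])cc1.[N:6]#[N:1]`. As drawn, from left to right, this step is a retro-Diels-Alder loss of dinitrogen from a 3,6-dihydropyridazine to a diene.

The reactant `N#Cc1ccc([C:9]2=[C:8](C(F)(F)F)[CH2:3][N:6]=[N:1][CH2:7]2)cc1` is a six-membered ring of four carbons and two nitrogens. Going round it, N6 is double-bonded to N1, N1 is joined to the methylene carbon C7, and C7 is joined to C9. C9 is double-bonded to C8, C8 is joined to the methylene carbon C3, and C3 closes the ring at N6. C9 carries a benzene ring with a cyano group in the para position. C8 carries a trifluoromethyl group. C3 and C7 each bear two hydrogens. N1 and N6 bear no hydrogen and no substituent: each has one ring carbon and the other nitrogen as its neighbours.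

C3-N6 breaks and C7-N1 breaks, and the ring opens. C3-C8 rises to a double bond, C9-C7 rises to a double bond, and C8-C9 drops to a single bond. That gives the open diene `[CH2:7]=[C:9]([C:8](=[CH2:3])C(F)(F)F)c1ccc(C#N)cc1`, with methylene ends at C3 and C7, the trifluoromethyl group on C8 and the cyano-bearing benzene ring on C9. The two nitrogens leave as `[N:6]#[N:1]`, with N1-N6 now a triple bond. No bond inside the benzene ring, the cyano group or the trifluoromethyl group changes between the two sides of the arrow.

Gas phase, electronic energies, barriers from the reactant at its lowest located minimum; the geometries come from B3LYP-D3(BJ)/def2-SVP. Between B3LYP-D3(BJ)/def2-SVP and ωB97M-V/def2-TZVP this step's barrier moves by +2.3 kcal/mol: from 10.3 kcal/mol to 12.6 kcal/mol. Eight of ten of the 326 steps of its class computed alike show a move between +2.5 kcal/mol and +4.4 kcal/mol, with a median of +3.3 kcal/mol: this step lies under the lower end of that span. The barrier at B3LYP-D3(BJ)/def2-SVP with the class's median added came within 1.1 kcal/mol of the barrier at ωB97M-V/def2-TZVP in eight of ten or more of these steps: allow for as much on a next step of the class. This step's own sum, 13.6 kcal/mol, misses its barrier at ωB97M-V/def2-TZVP by 1.0 kcal/mol: within the allowance.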